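Which bonds does `C[C:4]#[N+:3][C-:8](c1ccccc1F)[CH:2]=[C:1](C)[CH3:9]>>C/[CH:4]=[N:3]/[C:8](c1ccccc1F)=[CH:2]\[C:1](C)=[CH2:9]` make and break, and what barrier does this step have?

The bond H9-C4 has to be made and the bond H9-C9 has to be broken. As drawn, from left to right, this step is a [1,6] shift of hydrogen from a methyl group, cis to the dipole on the far carbon of the vinyl group, to the nitrile carbon of a C-vinyl nitrile ylide, giving a 2-azatriene.

The reactant is a nitrile ylide with a formal positive charge on N3 and a formal negative charge on C8. N3 is triple-bonded to C4, which carries a methyl group and no hydrogen. C8 is bonded to N3, to an ortho-fluorophenyl group and to C2. C2 bears one hydrogen and is double-bonded to C1, and C1 carries two methyl groups, one of which is C9 with its three hydrogens, H9 among them.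

H9 passes from C9 to C4. C4 then bears the former H9 and a methyl group and is drawn with a double bond to N3, and the product is drawn with no formal charges. C9 becomes a methylene end, as C9-C1 rises to a double bond. C1-C2 drops to a single bond, and C2-C8 rises to a double bond. N3 is an imine nitrogen in the product, and C4, which holds the new hydrogen, is the carbon of that imine. C8 is an alkene carbon in the product, bonded to N3 and to the ortho-fluorophenyl group.

As its zero a barrier has the reactant at its lowest located minimum; a solvent model enters by single points alone, on the geometries optimised in the gas phase; one level serves throughout, B3LYP-D3(BJ)/def2-SVP, and the energies are electronic. This step has a barrier of 11.7 kcal/mol in a conductor-like polarizable continuum model of acetonitrile and one of 12.2 kcal/mol in the SMD (solvation model based on density) continuum model of acetonitrile, and the shift is +0.5 kcal/mol. With 166 steps of this class counted, the shift of the barrier has +0.6 kcal/mol as its median and +0.5 kcal/mol to +0.8 kcal/mol as the span of eight in ten; this step is one of the counted; it lies at the lower edge of that span. When a further step of the class is taken up, add 0.6 kcal/mol to the value in the conductor-like model of acetonitrile, and the result estimates that step's barrier in the SMD model of acetonitrile, plus or minus 0.2 kcal/mol, the farthest that the span runs from its median; the margin takes up the spread of the shift: how near a continuum model comes to a real solvent is another matter. For the step at hand, 11.7 kcal/mol plus 0.6 kcal/mol gives 12.3 kcal/mol, and the calculation in the SMD model of acetonitrile has 12.2 kcal/mol; the two lie 0.1 kcal/mol apart, inside the margin; the barrier in the conductor-like model of acetonitrile, left as it is, lies 0.5 kcal/mol from the value computed in the SMD model of acetonitrile.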